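In the step `COC(=O)[c:5]1[n:8][n:4][cH:7][n:11][n:10]1.C[C:6]#[C:9]Br>>COC(=O)[C@:5]12[N:8]=[N:4][C@H:7]([N:11]=[N:10]1)[C:9](Br)=[C:6]2C`, the bonds to be made are C5-C6 and C7-C9. C5 carries the ester group and C7 a hydrogen; C6 carries the methyl group and C9 the bromine. No link between two atoms is cut as drawn. What changes beyond the two new bonds is bond order: C5-N10, C5-N8, N4-C7 and N11-C7 each drop to a single bond, the triple bond C6-C9 becomes a double bond, and N10-N11 and N8-N4 each rise to a double bond. The ring of six atoms in `COC(=O)[c:5]1[n:8][n:4][cH:7][n:11][n:10]1` thereby becomes a cage: C5 and C7 are bridgeheads joined by three bridges of two atoms each, N8-N4, N10-N11 and C6-C9.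

The step drawn here, read from left to right, is a Diels-Alder reaction of an azine with an alkyne.

The saddle point and the minima on both sides were optimised at B3LYP-D3(BJ)/def2-SVP in the gas phase. Every other level in this discussion is a single point on those geometries. Two questions are open. How high is the barrier at the geometry's own level, and what energy lies between the two sides of the step? And how far do these numbers differ when the same structures are evaluated at other levels?

Unless the sentence names something else, read every energy as electronic energy at B3LYP-D3(BJ)/def2-SVP in the gas phase and every barrier as measured from the separated molecules. On that footing the calculation gives a barrier of 11.7 kcal/mol in electronic energy above the separated molecules at B3LYP-D3(BJ)/def2-SVP in the gas phase. The step as a whole has a reaction energy that comes to -45.9 kcal/mol in electronic energy between the separate, relaxed molecules of the two sides at B3LYP-D3(BJ)/def2-SVP in the gas phase.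

The first level to turn to keeps the functional of the geometry's own level and changes the basis set. Here the step has a barrier of 10.5 kcal/mol in electronic energy above the separated molecules at B3LYP-D3(BJ)/6-31G(d)//B3LYP-D3(BJ)/def2-SVP in the gas phase. Its overall balance is a reaction energy that comes to -48.8 kcal/mol in electronic energy between the separate, relaxed molecules of the two sides at B3LYP-D3(BJ)/6-31G(d)//B3LYP-D3(BJ)/def2-SVP in the gas phase. Set against B3LYP-D3(BJ)/def2-SVP, B3LYP-D3(BJ)/6-31G(d)//B3LYP-D3(BJ)/def2-SVP lowers the barrier, counted from the separated molecules, by 1.2 kcal/mol; both barriers are in electronic energy in the gas phase.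

Two other levels change both the functional and the basis set. The first of them yields a barrier of 12.5 kcal/mol in electronic energy above the separated molecules at PBE0-D3(BJ)/def2-TZVP//B3LYP-D3(BJ)/def2-SVP in the gas phase. For the step as a whole it yields a reaction energy that comes to -50.5 kcal/mol in electronic energy between the separate, relaxed molecules of the two sides at PBE0-D3(BJ)/def2-TZVP//B3LYP-D3(BJ)/def2-SVP in the gas phase. Set against B3LYP-D3(BJ)/def2-SVP, PBE0-D3(BJ)/def2-TZVP//B3LYP-D3(BJ)/def2-SVP moves the barrier, counted from the separated molecules, by 0.8 kcal/mol: the two values count as about the same; both barriers are in electronic energy in the gas phase.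

The second of them assigns the step a barrier of 17.8 kcal/mol in electronic energy above the separated molecules at M06-2X/def2-TZVP//B3LYP-D3(BJ)/def2-SVP in the gas phase. Its overall balance for the step is a reaction energy that comes to -41.9 kcal/mol in electronic energy between the separate, relaxed molecules of the two sides at M06-2X/def2-TZVP//B3LYP-D3(BJ)/def2-SVP in the gas phase. Set against B3LYP-D3(BJ)/def2-SVP, M06-2X/def2-TZVP//B3LYP-D3(BJ)/def2-SVP raises the barrier, counted from the separated molecules, by 6.1 kcal/mol; both barriers are in electronic energy in the gas phase.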